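Which bonds have to be made and broken in `C[N+:3]([C-:5](c1c(F)c(F)c(F)c(F)c1F)[CH:6]=[CH2:4])=[CH2:7]>>C[N:3]1[C:5](c2c(F)c(F)c(F)c(F)c2F)=[CH:6][CH2:4][CH2:7]1`? Look at C7-C4: it forms, and that is the one new bond you need. Then walk along the chain. C5-C6 rises to a double bond. N3-C7 drops to a single bond. C6-C4 drops to a single bond. In the reactant, N3 carries a positive formal charge and C5 a negative one; the product shows neither charge. The pentafluorophenyl group stands on C5 on both sides of the arrow, and the product carries a five-membered ring.

The step drawn here, read from left to right, is a 1,5-electrocyclisation of a C-vinyl azomethine ylide.

Now, how high is the barrier? And when you ask that, which number do you mean, and where does the count start? Let us fix a convention. Barriers are counted from the reactant at its lowest located minimum; unless something else is named they are given in electronic energy, in the gas phase, at ωB97M-V/def2-TZVP//B3LYP-D3(BJ)/def2-SVP. For this step your starting figure is a barrier in electronic energy above the reactant at its lowest located minimum at ωB97M-V/def2-TZVP//B3LYP-D3(BJ)/def2-SVP in the gas phase that comes to 10.8 kcal/mol.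

What happens when you move through the kinds of energy, one at a time? With the zero-point term, the step shows a barrier in electronic energy with zero-point energy above the reactant at its lowest located minimum at ωB97M-V/def2-TZVP//B3LYP-D3(BJ)/def2-SVP in the gas phase that comes to 10.6 kcal/mol.

The enthalpy of activation is the difference in heat content at constant pressure between the transition state and the reactant, thermal motion included. Here you read a barrier in enthalpy above the reactant at its lowest located minimum at ωB97M-V/def2-TZVP//B3LYP-D3(BJ)/def2-SVP in the gas phase that comes to 10.2 kcal/mol.

And free energy? The step has a barrier in free energy (harmonic, 1 atm) above the reactant at its lowest located minimum at ωB97M-V/def2-TZVP//B3LYP-D3(BJ)/def2-SVP in the gas phase that comes to 11.0 kcal/mol. Treat the low modes the other way and you find a barrier in free energy (low modes after Grimme, 1 atm) above the reactant at its lowest located minimum at ωB97M-V/def2-TZVP//B3LYP-D3(BJ)/def2-SVP in the gas phase that comes to 11.0 kcal/mol. Now turn to the standard state. The calculation places the step at a barrier in free energy (harmonic, 1 M) above the reactant at its lowest located minimum at ωB97M-V/def2-TZVP//B3LYP-D3(BJ)/def2-SVP in the gas phase that comes to 11.0 kcal/mol. The last variant is a barrier in free energy (low modes after Grimme, 1 M) above the reactant at its lowest located minimum at ωB97M-V/def2-TZVP//B3LYP-D3(BJ)/def2-SVP in the gas phase that comes to 11.0 kcal/mol.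

What about the starting point? You have one molecule here, so there are no separated partners to count from. The end of the path offers a starting point of its own, and from there you get a barrier in electronic energy above the minimum at the reactant end of the path at ωB97M-V/def2-TZVP//B3LYP-D3(BJ)/def2-SVP in the gas phase that comes to 9.0 kcal/mol.

Where does the step lead? The step shows a reaction energy in electronic energy between the minima at the two ends of the path at ωB97M-V/def2-TZVP//B3LYP-D3(BJ)/def2-SVP in the gas phase that comes to -45.1 kcal/mol. The geometry level gives a reaction energy in electronic energy between the minima at the two ends of the path at B3LYP-D3(BJ)/def2-SVP in the gas phase that comes to -37.9 kcal/mol.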